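Which bonds have to be made and broken in `CC(C)C[C@H:5]1[CH:2]=[CH:4][CH2:3]1>>CC(C)C/[CH:5]=[CH:2]\[CH:4]=[CH2:3]`, and how high is the barrier of this step?

The step drawn here, read from left to right, is an electrocyclic ring opening of a cyclobutene.

C5-C3 is the one bond that breaks, and no bond forms between atoms that are unbonded in the reactant. C5-C2 rises to a double bond, C4-C3 rises to a double bond, and C2-C4 drops to a single bond. All four labelled bonds belong to the ring of the reactant, which holds four carbons: C5, C2, C4 and C3. Its four bonds are C5-C2, C2-C4, C4-C3 and C5-C3, and C2-C4 is its double bond.

C2 and C4 each bear one hydrogen. C3 is a methylene carbon with two hydrogens and no substituent. C5 is the saturated ring carbon that bears one hydrogen and the isobutyl group. That group is attached through its methylene carbon, whose neighbour is a methine carbon with two methyl groups. C5 is the one stereocentre of the reactant as drawn. The bonds of the isobutyl group stand outside the list of bonds that change, and the substituent sits on C5, one end of the bond that breaks.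

The product is an open-chain diene with its new double bonds at C5-C2 and C4-C3. C3 is now a terminal methylene carbon, and C5 bears one hydrogen and the isobutyl group on a double bond drawn with the Z configuration, the isobutyl group and C4 on the same side.

B3LYP-D3(BJ)/def2-SVP, gas phase, for energies, geometries and harmonic frequencies alike; in this class one molecule passes through the saddle point, and both barriers count from the reactant at its lowest located minimum. Added here is the change in zero-point energy, the energy that a molecule's vibrations keep even at absolute zero. 37.9 kcal/mol in electronic energy, 36.1 kcal/mol with zero-point energy: a correction of -1.8 kcal/mol. In the 208 reactions counted for this class the median correction is -1.8 kcal/mol, four in five from -2.1 kcal/mol to -1.6 kcal/mol. For a further reaction of the class: its electronic barrier less 1.8 kcal/mol, margin 0.3 kcal/mol: enough in at least four of five counted reactions. 37.9 kcal/mol less 1.8 kcal/mol leaves 36.1 kcal/mol; computed: 36.1 kcal/mol; the gap, 0.0 kcal/mol, lies inside the margin.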